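Notes to self, groups off the drawing `C/[N:4]=[CH:2]/[CH-:1][N+:5]#[C:6]c1ccccc1>>C[n:4]1[cH:2][cH:1][n:5][c:6]1-c1ccccc1`: N4 bears a methyl group and C6 bears a phenyl ring. The step drawn here, read from left to right, is a ring closure of a C-imidoyl nitrile ylide to an imidazole.

C1 and C2 each carry one hydrogen. The open chain of the reactant runs N4, C2, C1, N5, C6. N4 is double-bonded to C2, and C2 is single-bonded to C1. C1 holds the formal minus charge. N5 holds the formal plus charge and is triple-bonded to C6, which puts the phenyl-bearing carbon at one end of the chain and the methyl-bearing nitrogen at the other. Those two ends are the atoms that meet: C6-N4 forms, and no bond breaks as drawn. C2-N4 drops to a single bond, C1-C2 rises to a double bond, and C6-N5 goes from triple to double in the drawing. The new molecule, `C[n:4]1[cH:2][cH:1][n:5][c:6]1-c1ccccc1`, is a neutral ring of five atoms with no formal charges, and N4 now has three single bonds: to the methyl group, to C2 and to C6.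

Barriers from the reactant at its lowest located minimum, in electronic energy, in the gas phase, on geometries optimised at B3LYP-D3(BJ)/def2-SVP. Between B3LYP-D3(BJ)/def2-SVP and B3LYP-D3(BJ)/def2-TZVP this step's barrier moves by +0.2 kcal/mol: from 2.0 kcal/mol to 2.2 kcal/mol. The moves of 77 steps computed alike in its class have the median +0.3 kcal/mol; eight of ten are found in the span from -0.1 kcal/mol to +0.8 kcal/mol: this step lies inside that span. At +0.3 kcal/mol the class's median move adds little, so the allowance matters most; on a next step computed alike the B3LYP-D3(BJ)/def2-SVP barrier and the class's median together estimate the barrier that B3LYP-D3(BJ)/def2-TZVP would give, allowance 0.5 kcal/mol: in eight of ten cases or more a counted step stayed within the allowance. With nothing added this step's barriers at B3LYP-D3(BJ)/def2-SVP and at B3LYP-D3(BJ)/def2-TZVP lie 0.2 kcal/mol apart; the sum comes to 2.3 kcal/mol with the median, 0.1 kcal/mol away: within the allowance. This step is itself among the 77 steps counted.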